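Two bonds have to be made and one broken in `N[C:6](=O)[CH2:2]/[C:9](N)=[CH:3]/O>>N[C:6](=O)[C:9]1(N)[CH:3](O)[CH2:2]1`. C2-C3 forms. C6-C9 forms. C2-C6 breaks. The double bond C9-C3 drops to a single bond. Its class: steps of two public data sets, computed anew, in which bonds between the same elements form, break and change their order in the same pattern.

Start with the open chain on the left, a single molecule with four carbons and no ring. C6 is the carbonyl carbon of a primary amide: it carries a doubly bonded oxygen and an amino group, and its third bond runs to the methylene carbon C2. C2 has two hydrogens and is joined on its other side to C9. C9 is an alkene carbon that bears a second amino group and is double-bonded to C3. C3, the other alkene carbon, has one hydrogen and a hydroxyl group. The carbon-carbon double bond thus carries an amino group at one end and a hydroxyl group at the other.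

All the atoms whose bonds change are carbons: C2, C3, C6 and C9. Each hydrogen, oxygen and nitrogen keeps its partner. The amide carbon C6 parts from C2 and ends up on C9, and C2 takes C3 as a new partner. At the saddle point the reacting atoms form a ring of four atoms.

The product on the right has a new three-membered carbon ring made of C2, C3 and C9. C9 now bears the amino group and the intact amide group, C3 bears the hydroxyl group and its hydrogen, and C2 is a ring methylene.

On geometries from B3LYP-D3(BJ)/def2-SVP throughout: electronic energies in the gas phase, with barriers from the minimum at the reactant end of the path. This step's barrier reads 80.8 kcal/mol at B3LYP/def2-SVP and 80.6 kcal/mol at B3LYP-D3(BJ)/def2-SVP, a move by -0.2 kcal/mol. Eight of ten of the 256 steps of its class computed alike show a move between -1.8 kcal/mol and +0.2 kcal/mol, with a median of -0.5 kcal/mol: this step lies inside that span. A small median move, -0.5 kcal/mol: what counts on a next step of this class computed alike is the allowance, 1.3 kcal/mol around the barrier at B3LYP/def2-SVP with the median added: it held in eight of ten or more of these steps. This step's own sum, 80.3 kcal/mol, misses its barrier at B3LYP-D3(BJ)/def2-SVP by 0.3 kcal/mol: within the allowance; taken as it is, the barrier at B3LYP/def2-SVP misses that at B3LYP-D3(BJ)/def2-SVP by 0.2 kcal/mol; this step is itself among the 256 steps counted.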